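`C[C@@:5]1(c2cccc(F)c2)[CH2:3][CH:4]=[N:6]1`

I start with the left-hand structure. It holds a ring of four atoms: C5, C3, C4 and N6. C5 carries a methyl group and an aryl ring with one fluorine in the meta position. C5 is also bonded to C3 and to N6, which gives it four different substituents, so it is a stereocentre. C3 is a methylene carbon bonded to C4. C4 carries one hydrogen and a double bond to N6.

I write the step out in full: `C[C@@:5]1(c2cccc(F)c2)[CH2:3][CH:4]=[N:6]1>>C/[C:5](c1cccc(F)c1)=[N:6]/[CH:4]=[CH2:3]`

Now the right-hand side. C5 still carries the methyl group and the aryl ring, but it has only three neighbours now. N6 links C5 to C4, and C4 links to C3, a terminal methylene. The chain is open, and the ring is gone. C3 keeps two hydrogens and C4 keeps one, so no hydrogen moves.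

Next I read off the bonds. C3-C5 breaks. C3-C4 rises to a double bond. N6-C5 rises to a double bond. C4-N6 drops to a single bond. The aryl ring and the methyl group stay as drawn on both sides.

The step drawn here, read from left to right, is a four-electron ring opening of a 1-azetine.

I fix my terms here. The level is B3LYP-D3(BJ)/def2-SVP in the gas phase, the energies are given in electronic energy and a barrier is counted from the minimum at the reactant end of the path, unless something else is named. Charges are IAO charges and bond orders are Wiberg bond orders in the IAO basis.

C3-C5 is the bond I will watch, and I begin at the reactant end of the path. Once 1% of the stretch of the path in which the bonds change lies behind, the electronic energy at B3LYP-D3(BJ)/def2-SVP in the gas phase has come to 10.3 kcal/mol above the minimum at the reactant end of the path; C3-C5 measures 1.73 Å (bond order 0.91).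

Along the path the bonds change in one stage.

Where does the transition state lie? The transition state is reached at 48% of the stretch of the path in which the bonds change.

How far has C3-C5 changed at that point? At the transition state the breaking bond stands at 49% of its change in bond order; under 40% counts as early and over 60% as late, so it is central; the per cent of the stretch measures something else, the place on the way.

How high is the transition state? The calculation gives a barrier that comes to 32.9 kcal/mol above the minimum at the reactant end of the path, in electronic energy at B3LYP-D3(BJ)/def2-SVP in the gas phase. Beside it stands a barrier that comes to 37.5 kcal/mol above the minimum at the reactant end of the path, in electronic energy at ωB97M-V/def2-TZVP//B3LYP-D3(BJ)/def2-SVP in the gas phase.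

I go on along the path and look at C3-C5 once more. Once 98% of the stretch of the path in which the bonds change lies behind, the electronic energy at B3LYP-D3(BJ)/def2-SVP in the gas phase has come to 14.9 kcal/mol above the minimum at the reactant end of the path; C3-C5 measures 2.58 Å (bond order 0.10).

The path goes on beyond the point at 98% of that stretch: the energy there is still 22.5 kcal/mol above the minimum at the product end of the path. The whole step has a -7.6 kcal/mol reaction energy between the minima at the two ends of the path, in electronic energy at B3LYP-D3(BJ)/def2-SVP in the gas phase.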